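I start at the reactant end, with every bond still as drawn. The molecule is `[H]/N=[C:5](/C)[CH2:4][C:8](C)(C)[OH:7]`. I read it atom by atom. C5 is the imine carbon; it carries a methyl group and the nitrogen. C4 is the methylene next to it. C8 comes next, with two methyl groups and the hydroxyl oxygen O7. The chain from C5 through C4 and C8 ends at O7.

Now the products. One is `C[C:8](C)=[CH2:4]`, the other is `[H]/N=[C:5](/C)[OH:7]`. I compare them with the reactant. O7 has left C8 and sits on C5. C4 has left C5 and stays with C8. That gives me the list of changes. C5-O7 forms. C4-C5 breaks. C8-O7 breaks. C8-C4 rises to a double bond. The four reacting atoms C5, C4, C8 and O7 form a ring of four atoms at the transition state. The hydroxyl hydrogen stays on O7 on both sides of the arrow.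

I write down my questions. How high is the climb? Where on the path does the transition state lie? Do the two breaking bonds change together or one after the other? How does the new bond to oxygen stand relative to the carbon-carbon bond that is lost?

I need conventions before I read anything. For the bonds, bond orders are Wiberg bond orders in the IAO basis and charges are IAO charges. For the energies, energies are given in electronic energy at B3LYP-D3(BJ)/def2-SVP in the gas phase, unless something else is named, and a barrier is counted from the minimum at the reactant end of the path.

I walk forward now. What I look at is the oxygen, placed between its old carbon and its new one, and the link between the methylene and the imine carbon. In the calculation, at 24% of the stretch of the path in which the bonds change the electronic energy at B3LYP-D3(BJ)/def2-SVP in the gas phase is 46.1 kcal/mol above the minimum at the reactant end of the path, with C5-O7 at 1.89 Å (bond order 0.24), C4-C5 at 1.60 Å (0.91), C8-O7 at 1.73 Å (0.75).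

Next I want the top of the path. I keep my eye on the same three distances and ask where the saddle point stands among them. The computed answer is that the transition state lies at 53% of the stretch of the path in which the bonds change. As to its character, judged by how far the bond changes have come, the transition state is central.

Now the height. The path itself has a 72.3 kcal/mol barrier in electronic energy above the minimum at the reactant end of the path at B3LYP-D3(BJ)/def2-SVP in the gas phase. On the same geometries, a second treatment yields a 75.9 kcal/mol barrier in electronic energy above the minimum at the reactant end of the path at ωB97M-V/def2-TZVP//B3LYP-D3(BJ)/def2-SVP in the gas phase.

Next the sequence. I take the two breaking bonds as a pair. Here along the path C8-O7 changes before C4-C5. Then I pair the forming bond with the carbon-carbon bond, and along the path C4-C5 lags behind C5-O7. I also ask whether the path pauses anywhere. According to the computed profile, the path runs in one stage.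

One thing remains. I go to the product end and look at the two fragments: the alkene that holds C4 and C8, and the piece in which O7 now sits on C5. What are the distances between the fragments there, and what is the energy? The optimised path says that at 99% of the stretch of the path in which the bonds change the electronic energy at B3LYP-D3(BJ)/def2-SVP in the gas phase is 36.8 kcal/mol above the minimum at the reactant end of the path, with C5-O7 at 1.40 Å (bond order 0.98), C4-C5 at 2.32 Å (0.08), C8-O7 at 2.35 Å (0.02).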